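The forecaster thought first of a backside displacement at a saturated carbon when it saw the two structures. The drawn species are `C[S-]`, an anion whose formal charge sits on sulfur, and `BrC1CCCCC1`, a six-membered carbon ring with one bromine on a ring carbon that also bears a hydrogen. The labelled reaction is `C[S-:4].C1CC[CH:2]([Br:1])CC1>>C[S:4][CH:2]1CCCCC1.[Br-:1]`. S4-C2 forms and C2-Br1 breaks, and the products are the thioether `CSC1CCCCC1` and the anion `[Br-]`.

On the height of the barrier, the forecaster reasoned that a soft and polarizable sulfur anion should attack saturated carbon readily. It reasoned that the leaving anion should depart with ease, since its charge would be spread over a large atom. Against this, the forecaster argued that the two ring carbons next to C2 would stand in the way of the approach, and that flattening C2 would cost some torsional energy against the neighbouring ring hydrogens. The forecaster assumed as well that a polar medium would favour the anionic reactant over a transition state with dispersed charge, so that the barrier should go up. From these opposing considerations the forecaster inferred its estimate of the barrier.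

On geometry, the forecaster pictured a symmetric arrangement about C2, in which the two changing bonds would have the same length. It reasoned that neither bond should dominate, since the nucleophile was thought to be strong and the leaving group ready to go. The saddle point was therefore expected to be central on the path.

The calculation can now be followed item by item, beginning with names: partner A is `C[S-:4]`, which bears S4, and partner B is `[Br:1][CH:2]1CCCCC1`, which bears Br1 and C2. The geometry comes next. In the starting bromide the optimised structure has C2-Br1 at 2.02 Å at the reactant end of the path. At the saddle point this bond is found as C2-Br1 at 2.54 Å at the transition state. On this distance, the forecast of 2.45 Å for C2-Br1 came out 0.09 Å too short, which counts as a hit. The other contact appears in the same structure as S4-C2 at 3.02 Å, to be set beside S4-C2 at 1.86 Å at the product end of the path. The blind forecast of 2.45 Å for S4-C2 at the transition state came out 0.57 Å too short. The stationary point carries a single imaginary frequency of 266i cm-1, and along the path the bonds change in one stage.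

Distances alone leave open how the electrons are shared, and for that a convention is needed: by bond order is meant the Wiberg bond order in the IAO basis, by charge the IAO charge, at B3LYP-D3(BJ)/ma-def2-SVP (with p functions on hydrogen). The computed saddle point has an S4-C2 bond order of 0.23 at the transition state and a C2-Br1 bond order of 0.45. Expressed as progress, S4-C2 has covered 22% of the way to its product bond order, and C2-Br1 has covered 51% of the way to its product bond order. As a mean, the two forming and breaking bonds have made 37% of their change in bond order on average. Where the saddle point lies on the path is thereby addressed: the blind forecast that the transition state would be central does not hold: the saddle point is early.

The charges can be read in pairs. Sulfur carries -0.89 e on S4 at the reactant end of the path and -0.71 e on S4 at the transition state. Bromine carries -0.19 e on Br1 at the reactant end of the path and -0.64 e on Br1 at the transition state. For the fragments as wholes, partner A has given up 0.22 e of charge at the transition state.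

The energy remains, and it too needs its convention: barriers are counted from the separated molecules; the geometries were optimised in that medium too; unless something else is named they are given in electronic energy, in a conductor-like polarizable continuum model of acetonitrile, at ωB97M-V/def2-TZVP//B3LYP-D3(BJ)/ma-def2-SVP (with p functions on hydrogen). A decomposition is available at the level of the geometry, where the 0.0 kcal/mol of electronic energy to distort partner A, the 16.9 kcal/mol of electronic energy to distort partner B and the electronic interaction energy of -5.9 kcal/mol between them add up to the barrier of 11.0 kcal/mol in electronic energy above the separated molecules at B3LYP-D3(BJ)/ma-def2-SVP (with p functions on hydrogen) in a conductor-like polarizable continuum model of acetonitrile. With the single-point energy on that geometry, the calculation arrives at a barrier of 15.3 kcal/mol in electronic energy above the separated molecules at ωB97M-V/def2-TZVP//B3LYP-D3(BJ)/ma-def2-SVP (with p functions on hydrogen) in a conductor-like polarizable continuum model of acetonitrile. Against that figure, the blind forecast of 22.0 kcal/mol for the barrier in electronic energy above the separated molecules at ωB97M-V/def2-TZVP//B3LYP-D3(BJ)/ma-def2-SVP (with p functions on hydrogen) in a conductor-like polarizable continuum model of acetonitrile came out 6.7 kcal/mol too high.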